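What does putting a methoxy group in place of a methyl group on one alkene carbon do to this ring-forming step, and where at the transition state can you see the difference?

Here is the step, drawn for the methoxy member: `[CH:3]#[N+:1][S-:2].CO[CH:6]=[CH2:7]>>CO[C@H:6]1[S:2][N:1]=[CH:3][CH2:7]1`. You bring `[CH:3]#[N+:1][S-:2]` to `[CH2:7]=[CH:6]OC`, and the methyl member has `[CH2:7]=[CH:6]C` as its partner, with everything else unchanged. Two bonds form, C3-C7 and S2-C6, while C7-C6 drops to a single bond and N1-C3 drops from a triple to a double bond. The product, `CO[C@@H]1CC=NS1`, is a five-membered ring.

Where does the varied group sit? On C6, an atom of the alkene that gets a new bond, to S2. C7, its neighbour, is a plain methylene end in both members and takes the other new bond, to C3. The change sits directly on a reacting atom. What happens to the barrier? And what differs at the transition state, on C6 and on the atoms around it?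

Start with the energies. What follows is electronic energy at ωB97M-V/def2-TZVP on geometries from B3LYP-D3(BJ)/def2-SVP in the gas phase wherever nothing else is named, with each barrier counted from the separated molecules. Take the barrier in each member: going from the methoxy member to the methyl member raises the barrier in electronic energy above the separated molecules at ωB97M-V/def2-TZVP//B3LYP-D3(BJ)/def2-SVP in the gas phase by 1.1 kcal/mol, from 8.0 kcal/mol to 9.1 kcal/mol. With the method behind the geometries, the barrier in electronic energy above the separated molecules at B3LYP-D3(BJ)/def2-SVP in the gas phase for the methoxy member, 2.6 kcal/mol, is lower than that for the methyl member, 4.4 kcal/mol. Where does the step end? The reaction energy in electronic energy between the separate, relaxed molecules of the two sides at ωB97M-V/def2-TZVP//B3LYP-D3(BJ)/def2-SVP in the gas phase for the methoxy member, -52.0 kcal/mol, is higher than that for the methyl member, -54.1 kcal/mol.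

Now stand at the transition state of each member. By bond order is meant the Wiberg bond order in the IAO basis, by charge the IAO charge, at B3LYP-D3(BJ)/def2-SVP. How far along the path does it come? The transition state is early in both members. And the two forming bonds, with C3 beside them? The two members are about the same in the mean share of their change in bond order that the two forming bonds have made and the charge on C3, all at the transition state.

Now for what differs. Your eye goes to the atom that carries the group. At C6, the charge on C6 at the transition state of the methoxy member, 0.10 e, is more positive than that at the transition state of the methyl member, -0.10 e. Go along the forming bond to its other end. At S2, the charge on S2 at the transition state of the methyl member, -0.01 e, is more positive than that at the transition state of the methoxy member, -0.09 e. How evenly do the bonds change in each member? The synchronicity at the transition state of the methoxy member, 0.72, is smaller than that at the transition state of the methyl member, 0.88.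

Now move to the methylene end next to C6, where C3-C7 forms. At C7, the charge on C7 at the transition state of the methyl member, -0.31 e, is more positive than that at the transition state of the methoxy member, -0.36 e.

Does the charge on C7 go along with the barrier here?

In this pair the lower barrier in electronic energy above the separated molecules at ωB97M-V/def2-TZVP//B3LYP-D3(BJ)/def2-SVP in the gas phase goes with the more negative charge on C7 at the transition state.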